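Let us start from what the forecaster could see, and what it could not. It had the two structures, the bonds that change, the level and the medium, and it had no number from the calculation. We put the same drawing on the board: `c1ccc([N-:3][N+:4]#[CH:9])cc1.N#CC[CH:7]=[CH2:8]>>N#CC[C@@H:7]1[N:3](c2ccccc2)[N:4]=[CH:9][CH2:8]1`. As drawn, from left to right, this step is a 1,3-dipolar cycloaddition of a nitrile imine to an alkene. Partner A is `[CH:9]#[N+:4][N-:3]c1ccccc1`, which bears N3, N4 and C9, and partner B is `[CH2:8]=[CH:7]CC#N`, which bears C7 and C8.

Let us read the drawing slowly. In partner A, N3 carries a phenyl group and C9, at the other end of the chain, carries a hydrogen. In partner B, the double bond runs between C7 and C8. C7 bears a cyanomethyl group and C8 is a plain methylene end. The new bond C9-C8 forms at one end, the new bond N3-C7 forms at the other, and C8-C7 drops to a single bond. The product holds a five-membered ring. Its remaining double bond joins N4 and C9.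

Now the forecaster's reasoning. The forecaster reasoned that C9 was the more nucleophilic and the more open end of the dipole. It expected C9-C8 to be the shorter of the two forming distances at the saddle point, with N3-C7 the longer. The forecaster reasoned that the phenyl group on N3 would delocalise negative charge from the dipole and make it less reactive. It expected the cyanomethyl group neither to activate nor to deactivate the alkene much. The forecaster judged the height of the barrier from these two groups. It reasoned that a strongly exothermic step with both forming bonds still long should have an early transition state.

We turn to the calculation, and to the height of the climb. Unless something else is named, barriers are counted from the complex of the two partners and given in electronic energy, in the gas phase, at ωB97M-V/def2-TZVP//B3LYP-D3(BJ)/def2-SVP. In the calculation, the barrier in electronic energy above the complex of the two partners in the gas phase, always with the saddle point and the minima on both sides as optimised at B3LYP-D3(BJ)/def2-SVP, comes to 8.0 kcal/mol at B3LYP-D3(BJ)/def2-SVP, 10.0 kcal/mol at M06-2X/6-311+G(d,p), 7.6 kcal/mol at PBE0-D3(BJ)/def2-TZVP, 10.2 kcal/mol at ωB97X-D/6-311+G(d,p) and 10.3 kcal/mol at ωB97M-V/def2-TZVP. The blind forecast of 13.0 kcal/mol for the barrier in electronic energy above the complex of the two partners at ωB97M-V/def2-TZVP//B3LYP-D3(BJ)/def2-SVP in the gas phase was 2.7 kcal/mol too high.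

For the step as a whole, the calculation has a reaction energy of -62.8 kcal/mol between the minima at the two ends of the path, in electronic energy at ωB97M-V/def2-TZVP//B3LYP-D3(BJ)/def2-SVP in the gas phase.

Bringing the two molecules into the shape of the saddle point has a price. The electronic distortion energy of partner B at B3LYP-D3(BJ)/def2-SVP in the gas phase, 3.7 kcal/mol, is smaller than that of partner A, 10.4 kcal/mol. Set against that price stands an electronic interaction energy of -13.3 kcal/mol between the two distorted partners at the transition state at B3LYP-D3(BJ)/def2-SVP in the gas phase.

Now the frontier orbitals of the separate molecules. Partner A offers the HOMO of partner A at -5.9 eV at B3LYP-D3(BJ)/def2-SVP and the LUMO of partner A at -1.5 eV at B3LYP-D3(BJ)/def2-SVP. Partner B offers the HOMO of partner B at -7.7 eV at B3LYP-D3(BJ)/def2-SVP and the LUMO of partner B at -0.2 eV at B3LYP-D3(BJ)/def2-SVP. Pairing these across the two molecules, the gap from the HOMO of partner A to the LUMO of partner B at B3LYP-D3(BJ)/def2-SVP, 5.7 eV, is smaller than the gap from the HOMO of partner B to the LUMO of partner A at B3LYP-D3(BJ)/def2-SVP, 6.2 eV.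

Then the geometry. As a ruler we take the product, where the optimised structure has C9-C8 measuring 1.51 Å at the product end of the path and N3-C7 measuring 1.47 Å. Back at the saddle point, the calculation finds C9-C8 measuring 2.27 Å at the transition state. The forecast of 2.15 Å for C9-C8 was 0.12 Å too short, which counts as a hit. The other forming contact, on the nitrogen side, comes out as N3-C7 measuring 2.49 Å. The forecast of 2.45 Å for N3-C7 was 0.04 Å too short, which counts as a hit.

How far have the bonds come at that point? Bond orders are Wiberg bond orders in the IAO basis and charges are IAO charges, at B3LYP-D3(BJ)/def2-SVP. The forming pair shows a bond order of 0.27 for C9-C8 at the transition state and a bond order of 0.18 for N3-C7. The bonds that the partners bring along carry a bond order of 2.13 for C9-N4, a bond order of 1.70 for C8-C7 and a bond order of 1.41 for N4-N3. C9-C8 has covered 27% of the way to its product bond order, and N3-C7 has covered 18% of the way to its product bond order. The two forming bonds have made 23% of their change in bond order on average. The blind forecast that the transition state would be early holds: the saddle point is early.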